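`CS/[CH:2]=[CH:9]/[CH:3]=[CH2:4].O=C[CH:7]=[CH2:5]`

Start with the bonds. C4-C5 forms. C2-C7 forms. Those two join the diene `[CH2:4]=[CH:3]/[CH:9]=[CH:2]/SC` to the alkene `[CH2:5]=[CH:7]C=O`. Inside the diene, C4-C3 drops to a single bond and C9-C2 drops to a single bond. C3-C9 rises to a double bond. In the aldehyde partner, C5-C7 drops to a single bond. With labels the step is `CS/[CH:2]=[CH:9]/[CH:3]=[CH2:4].O=C[CH:7]=[CH2:5]>>CS[C@@H:2]1[CH:9]=[CH:3][CH2:4][CH2:5][C@H:7]1C=O`.

I check the groups. The methylthio group stands on C2. The formyl group stands on C7. So the product `CS[C@@H:2]1[CH:9]=[CH:3][CH2:4][CH2:5][C@H:7]1C=O` carries them on neighbouring ring carbons. I count its ring as drawn: C2, C9, C3, C4, C5, C7. Six members.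

At the saddle point the reacting atoms form a ring of six atoms. The diene is s-cis there, and the approach is exo. The saddle point and the minima on both sides were optimised at B3LYP-D3(BJ)/def2-SVP in the gas phase. Every other level is a single point on those structures.

Now I need an energy, and I fix the convention: barriers are counted from the separated molecules; unless something else is named they are given in electronic energy, in the gas phase, at B3LYP-D3(BJ)/def2-SVP.

What does a change of level do to this barrier, and by how much? I take the levels one after another, by name. I begin with the one that shares its name's stem with the geometry's own level: in electronic energy in the gas phase, the change from B3LYP-D3(BJ)/def2-SVP to B3LYP/6-31G(d)//B3LYP-D3(BJ)/def2-SVP raises the barrier, counted from the separated molecules, by 9.4 kcal/mol. Next I keep that name and change only the basis set: in electronic energy in the gas phase, the change from B3LYP-D3(BJ)/def2-SVP to B3LYP-D3(BJ)/def2-TZVP//B3LYP-D3(BJ)/def2-SVP raises the barrier, counted from the separated molecules, by 3.8 kcal/mol. Then the second family: in electronic energy in the gas phase, the change from B3LYP-D3(BJ)/def2-SVP to PBE0-D3(BJ)/def2-SVP//B3LYP-D3(BJ)/def2-SVP lowers the barrier, counted from the separated molecules, by 1.7 kcal/mol. Then the third family, with the basis set of the geometry: in electronic energy in the gas phase, the change from B3LYP-D3(BJ)/def2-SVP to ωB97X-D/def2-SVP//B3LYP-D3(BJ)/def2-SVP raises the barrier, counted from the separated molecules, by 4.6 kcal/mol. I finish with the same family and the other basis set: in electronic energy in the gas phase, the change from B3LYP-D3(BJ)/def2-SVP to ωB97X-D/def2-TZVP//B3LYP-D3(BJ)/def2-SVP raises the barrier, counted from the separated molecules, by 8.0 kcal/mol.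

How high is the barrier itself at each level? I keep the order, with the geometry's own level in front: the barrier in electronic energy above the separated molecules in the gas phase, always with the saddle point and the minima on both sides as optimised at B3LYP-D3(BJ)/def2-SVP, comes to 6.7 kcal/mol at B3LYP-D3(BJ)/def2-SVP, 16.1 kcal/mol at B3LYP/6-31G(d), 10.6 kcal/mol at B3LYP-D3(BJ)/def2-TZVP, 5.1 kcal/mol at PBE0-D3(BJ)/def2-SVP, 11.3 kcal/mol at ωB97X-D/def2-SVP and 14.7 kcal/mol at ωB97X-D/def2-TZVP.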